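Which bonds change in `COc1cccc([C:9]2=[C:2](C)[CH2:7][N:8]=[N:3][CH2:5]2)c1>>COc1cccc([C:9]([C:2](C)=[CH2:7])=[CH2:5])c1.[N:8]#[N:3]`, and how high is the barrier of this step? C9 carries an aryl ring with a methoxy group meta to the point of attachment, and its ring neighbour C2 carries a methyl group. C9 and C2 are joined by the ring double bond, so both substituents stand directly on the alkene. Next to them lie two methylene carbons: C5 is bonded to C9, and C7 is bonded to C2. Each methylene carbon is bonded to one nitrogen, C5 to N3 and C7 to N8, and N3 and N8 are joined by a double bond. The ring therefore has six atoms, in the sequence C9, C2, C7, N8, N3, C5, and it holds two double bonds, one between carbons and one between nitrogens. The methylene carbons carry hydrogens only, so the groups on C9 and C2 are the only substituents of the ring.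

The product side shows dinitrogen and an open chain of four carbons in a row, C7, C2, C9 and C5, with methylene ends at C7 and C5. Both ring bonds to nitrogen have to go: C7-N8 breaks and C5-N3 breaks. The nitrogen pair leaves as a molecule of its own, and N3-N8 rises to a triple bond. Among the four carbons the double bonds change places: C7-C2 rises to a double bond, C9-C5 rises to a double bond, and C2-C9 drops to a single bond. So two bonds break, four bonds change their order, and no new connection between atoms appears. The methyl group stays on C2 and the aryl ring stays on C9, which places both on the inner carbons of the diene. One molecule thus gives two, and the question left is the height of the barrier on that path.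

Energies are electronic, at B3LYP-D3(BJ)/def2-SVP; the barrier is counted from the minimum at the reactant end of the path; each number in a solvent rests on single points at the gas-phase geometries and is set against the gas phase; 0.5 kcal/mol or less counts as about the same. The calculation finds a barrier of 11.9 kcal/mol in the gas phase. In acetonitrile the conductor-like model raises the barrier by 2.1 kcal/mol and SMD raises it by 3.0 kcal/mol. In toluene the conductor-like model raises the barrier by 1.1 kcal/mol and SMD raises it by 1.8 kcal/mol. In the conductor-like model the barrier comes out 1.0 kcal/mol higher in acetonitrile than in toluene. By charge is meant the IAO charge. The labelled atoms are the ring atoms C9, C2, C7, N8, N3 and C5: C7-N8 and C5-N3 break, C7-C2 and C9-C5 rise to double bonds, C2-C9 drops to a single bond, and N3-N8 rises to a triple bond. At the transition state the labelled atoms bear about as much charge, signs aside, as at the reactant end of the path. Of every 100 steps computed alike whose labelled atoms bear about as much charge, signs aside, at the transition state, acetonitrile in the conductor-like model lowers the barrier in 51, leaves it about the same in 33 and raises it in 16: this step is one of the 16 with the higher barrier; in SMD acetonitrile raises this step's barrier.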